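`C=C[C:7]#[N+:8][O-:3].c1csc([CH:2]=[O:5])c1`

If you trade the vinyl group on C7 for a methyl group, what happens to the barrier of this ring closure? Begin with the vinyl member as drawn: `C=C[C:7]#[N+:8][O-:3].c1csc([CH:2]=[O:5])c1>>C=C[C:7]1=[N:8][O:3][C@@H:2](c2cccs2)[O:5]1`. The methyl member differs at that one position: `C[C:7]#[N+:8][O-:3].c1csc([CH:2]=[O:5])c1>>C[C:7]1=[N:8][O:3][C@H:2](c2cccs2)[O:5]1`.

What can you read off these drawings with no calculation at all? In both reactants C7 is joined to N8 by a triple bond, and N8 is joined to O3. The aldehyde `[O:5]=[CH:2]c1cccs1` brings its C2 and O5. O5 bonds to C7, O3 bonds to C2, and so a ring of five atoms closes: C7, N8, O3, C2, O5. Two bonds form, C7-O5 and O3-C2, while O5-C2 drops to a single bond and C7-N8 drops to a double bond. Where does the changed group stand? Directly on C7, an atom that takes up a new bond in this step. O3 stands two bonds away from C7, through N8.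

That leaves several open questions for you. Does the barrier move at all? Does anything differ at the transition state, at C7 or at the other end of the forming ring? Does the step end in a different place?

Take the energies now. Unless something else is named, barriers are counted from the separated molecules and given in electronic energy, in the gas phase, at ωB97M-V/def2-TZVP//B3LYP-D3(BJ)/def2-SVP. The vinyl member has a 12.2 kcal/mol barrier in electronic energy above the separated molecules at ωB97M-V/def2-TZVP//B3LYP-D3(BJ)/def2-SVP in the gas phase for the vinyl member. The methyl member comes to a 13.2 kcal/mol barrier in electronic energy above the separated molecules at ωB97M-V/def2-TZVP//B3LYP-D3(BJ)/def2-SVP in the gas phase for the methyl member. Set side by side, the barrier in electronic energy above the separated molecules at ωB97M-V/def2-TZVP//B3LYP-D3(BJ)/def2-SVP in the gas phase of the methyl member lies 1.1 kcal/mol above that of the vinyl member.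

Now look at each transition state, and judge for yourself what you see. To follow the bonds you need one convention. By bond order is meant the Wiberg bond order in the IAO basis, at B3LYP-D3(BJ)/def2-SVP. Begin where the group sits: how far has C7-O5 come in each member? And O3-C2, at the other end of the forming ring? In the calculation, the two members are about the same in the mean share of their change in bond order that the two forming bonds have made, the share of its change in bond order that C7-O5 has made and the share of its change in bond order that O3-C2 has made, all at the transition state. Where do the two saddle points lie on their paths? The transition state is early in both members. Which new bond has come further in the methyl member? At the transition state of the methyl member, C7-O5 and O3-C2 are about equally far along. And how evenly do the two new bonds change in each member? The synchronicity at the transition state of the methyl member, 0.96, is larger than that at the transition state of the vinyl member, 0.90.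

Where does the step end? The reaction energy in electronic energy between the separate, relaxed molecules of the two sides at ωB97M-V/def2-TZVP//B3LYP-D3(BJ)/def2-SVP in the gas phase for the vinyl member, -36.8 kcal/mol, and that for the methyl member, -36.6 kcal/mol, are about the same.

One look remains, at the level that produced the geometries. The barrier in electronic energy above the separated molecules at B3LYP-D3(BJ)/def2-SVP in the gas phase for the methyl member, 11.2 kcal/mol, is higher than that for the vinyl member, 9.1 kcal/mol.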